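The bonds that have to be made and broken are read from the labels of `F[C:9]F.CC(C)(C)[CH:3]=[C:1](C)C>>CC(C)(C)[C@H:3]1[C:9](F)(F)[C:1]1(C)C`. As drawn, from left to right, this step is an addition of a singlet carbene to an alkene (cyclopropanation). Two bonds form, C9-C1 and C9-C3, and both end at the carbene carbon. No bond is drawn as breaking; C1-C3, the double bond of the alkene, drops to a single bond. Two molecules stand on the left. The carbene is difluorocarbene, a neutral species in which C9 carries two fluorine atoms and no hydrogen. The alkene is an open-chain hydrocarbon of eight carbons, with C1-C3 as its one double bond. C3 bears one hydrogen and a tert-butyl group; C1 bears two methyl groups and no hydrogen. One molecule stands on the right, a cyclopropane with a single three-membered ring. C9 has two neighbouring atoms on the left and four on the right; C1 and C3 each have three on the left and four on the right. C3 is the one stereocentre of the product, drawn with a defined configuration: its four substituents are hydrogen, the tert-butyl group, C1 and C9, whereas C1 has two identical methyl groups and C9 two identical fluorine atoms. The comparison is of electronic energies in the gas phase; the two levels differ in how the energy is computed, not in the structures: the geometries are those of B3LYP-D3(BJ)/def2-SVP; a reaction energy is the difference between the separate, relaxed molecules of the two sides. At M06-2X/def2-TZVP this step's reaction energy is -53.8 kcal/mol; at ωB97M-V/def2-TZVP it is -50.7 kcal/mol: the reaction energy shifts by +3.1 kcal/mol. Among the 153 steps counted for this class, the shift has a median of +2.9 kcal/mol, eight of ten from +2.3 kcal/mol to +3.4 kcal/mol; this step, one of those counted, lies inside that span. On a further step of the class, the estimate of the reaction energy at ωB97M-V/def2-TZVP is the value at M06-2X/def2-TZVP plus 2.9 kcal/mol; 0.6 kcal/mol is the margin (how far that span reaches from its median); the margin is on the shift between the two levels alone, not on how accurate either level is. On this step: -53.8 kcal/mol plus 2.9 kcal/mol gives -50.9 kcal/mol, where ωB97M-V/def2-TZVP gives -50.7 kcal/mol, a gap of 0.2 kcal/mol, inside the margin; without the median shift the two values lie 3.1 kcal/mol apart.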